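`C/[C:7](CC#N)=[S+:5]\[O-:8].C[C:2]#[C:6]Br`

Let us start with the ring on the board: five atoms, with C7, S5 and O8 from one molecule and C2 and C6 from the other. Here is the whole step as drawn: `C/[C:7](CC#N)=[S+:5]\[O-:8].C[C:2]#[C:6]Br>>C[C@@:7]1(CC#N)[S:5][O:8][C:2](C)=[C:6]1Br`.

Take the left side slowly. In `C/[C:7](CC#N)=[S+:5]\[O-:8]`, C7 carries a methyl group and a methylene arm that ends in the cyano group. C7 is double-bonded to a positively charged S5, and S5 holds O8, which bears the negative charge. In `C[C:2]#[C:6]Br`, C2 and C6 share a triple bond; C2 carries a methyl group and C6 carries bromine. On the right, the ring is closed. Two bonds form, C7-C6 and O8-C2. C7-S5 drops to a single bond, and the triple bond C6-C2 becomes the double bond of the ring.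

The step drawn here, read from left to right, is a 1,3-dipolar cycloaddition of a sulfine (a thiocarbonyl oxide) to an alkyne.

How high is the saddle point on the way to that ring? From where do we count the climb, and with which method? We need to agree on our terms, so let us write them down: unless something else is named, an energy here is an electronic energy at ωB97M-V/def2-TZVP on geometries from B3LYP-D3(BJ)/def2-SVP in the gas phase, and a barrier is counted from the separated molecules. For this step the calculation gives a barrier in electronic energy above the separated molecules at ωB97M-V/def2-TZVP//B3LYP-D3(BJ)/def2-SVP in the gas phase that comes to 22.1 kcal/mol.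

Beside that number, for the same saddle point, we write down a barrier in electronic energy above the complex of the two partners at ωB97M-V/def2-TZVP//B3LYP-D3(BJ)/def2-SVP in the gas phase that comes to 27.8 kcal/mol. How far apart do the two zeros lie at the level that produced the geometries? Counted from the complex of the two partners the barrier in electronic energy at B3LYP-D3(BJ)/def2-SVP in the gas phase is 8.2 kcal/mol higher than counted from the separated molecules. The depth of the complex is no sharp number here: in a double-zeta basis close partners borrow each other's basis functions, and that lowers both the complex and the transition state by a few kcal/mol against the separated molecules.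

Now we leave the zero alone and turn to the method. What does each method make of one fixed set of structures? We can line them up in a single row. Keeping the structures of the saddle point and of the minima on both sides as B3LYP-D3(BJ)/def2-SVP gave them, the barrier in electronic energy above the separated molecules in the gas phase is 12.3 kcal/mol at B3LYP-D3(BJ)/def2-SVP, 16.5 kcal/mol at M06-2X/6-31G(d), 19.3 kcal/mol at PBE0-D3(BJ)/def2-TZVP, 18.6 kcal/mol at ωB97X-D/def2-SVP and 22.1 kcal/mol at ωB97M-V/def2-TZVP.

Next we take each entry against the starting entry of that row, one method at a time. For the first comparison, going from B3LYP-D3(BJ)/def2-SVP to M06-2X/6-31G(d)//B3LYP-D3(BJ)/def2-SVP, in electronic energy in the gas phase, raises the barrier, counted from the separated molecules, by 4.2 kcal/mol. Next on the board, going from B3LYP-D3(BJ)/def2-SVP to PBE0-D3(BJ)/def2-TZVP//B3LYP-D3(BJ)/def2-SVP, in electronic energy in the gas phase, raises the barrier, counted from the separated molecules, by 7.0 kcal/mol. The third line we write is that going from B3LYP-D3(BJ)/def2-SVP to ωB97X-D/def2-SVP//B3LYP-D3(BJ)/def2-SVP, in electronic energy in the gas phase, raises the barrier, counted from the separated molecules, by 6.3 kcal/mol.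

Where does the step lead? It ends at `CC1=C(Br)[C@](C)(CC#N)SO1`, the closed ring we began with. The path has a reaction energy in electronic energy between the minima at the two ends of the path at B3LYP-D3(BJ)/def2-SVP in the gas phase that comes to -59.0 kcal/mol. The step has a reaction energy in electronic energy between the minima at the two ends of the path at ωB97M-V/def2-TZVP//B3LYP-D3(BJ)/def2-SVP in the gas phase that comes to -51.5 kcal/mol.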